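Groups at the reacting atoms, straight off the drawing: `Clc1cccc([C:2](=[CH2:6])[N-:8][N+:5]#[C:4]c2ccccc2)c1>>Clc1cccc([C:2]2=[N:8][N:5]=[C:4](c3ccccc3)[CH2:6]2)c1`. As drawn, from left to right, this step is a 1,5-electrocyclisation of an N-vinyl nitrile imine.

Walk along the reactant from the vinyl end. C6 is a terminal methylene: two hydrogens and a double bond to C2. C2 carries a chlorophenyl ring, with the chlorine meta to the point of attachment, and its remaining bond goes to N8. N8 has the formal minus charge and two neighbours, C2 and N5, and no substituent of its own. N5 has the formal plus charge, also bears no substituent, and is triply bonded to C4. C4 has one further neighbour, an unsubstituted phenyl ring.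

That gives an open chain of five heavy atoms, C6, C2, N8, N5, C4, with C6 and C4 as its two ends. One aryl ring hangs on C2 and the other on C4. Both rings and the chlorine lie outside the chain, and each is drawn the same on the two sides of the arrow. Reactant and product are isomers: one molecule goes in, one comes out.

One bond forms: C4-C6, joining the two chain ends. No bond breaks outright. C2-C6 drops to a single bond, N8-C2 rises to a double bond, and C4-N5 drops from a triple bond to a double bond. The bond between the two nitrogens is drawn single on both sides.

New in the product is a five-membered ring of C2, N8, N5, C4 and C6. Both formal charges are gone, C6 is now a ring methylene between C2 and C4, and C4 bears the phenyl ring while C2 bears the chlorophenyl ring.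

Both barriers count from the reactant at its lowest located minimum, at B3LYP-D3(BJ)/def2-SVP, with geometries and harmonic frequencies of that level, as an ideal gas at 298.15 K and 1 atm; in this class one molecule passes through the saddle point. Added here are the changes in zero-point energy and thermal enthalpy and the entropy term, which is minus the temperature times the change in entropy. In electronic energy 16.2 kcal/mol, in free energy 17.4 kcal/mol: this reaction's correction comes to +1.2 kcal/mol. The entropy term alone comes to +2.5 kcal/mol: a single molecule keeps its translation and nearly all its rotation on the way to the saddle point. 99 reactions of the class are counted: their median correction is +0.7 kcal/mol, and four of five run from -0.1 kcal/mol to +1.2 kcal/mol; here it lies at the upper end of that range. A margin of 0.8 kcal/mol around the electronic barrier plus 0.7 kcal/mol took in at least four in five of these reactions: keep it for a further reaction. Here: 16.9 kcal/mol by the sum, 17.4 kcal/mol by the calculation: 0.5 kcal/mol apart, inside the margin.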